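What can be read off the drawing before anything is assumed? The step as drawn is `N=[C:7]=[CH2:9].[H]/N=C(\C)[CH:5](C)[NH2:6]>>[H]/N=[CH:7]/[CH3:9].[H]/N=C(C)/[C:5](C)=[N:6]\[H]`. In `[CH2:9]=[C:7]=N`, the carbon C7 sits between a nitrogen and the methylene end C9, with a double bond to each. In `[H]/N=C(\C)[CH:5](C)[NH2:6]`, C5 carries a methyl group, the hydrogen H5 and the amino nitrogen N6, and it stands next to an imine carbon that bears a further methyl group. N6 carries H6.

Which bonds must change? C7-H5 forms and C9-H6 forms, while C5-H5 breaks and N6-H6 breaks. C5-N6 rises to a double bond and C9-C7 drops to a single bond. The two molecules that leave are `[H]/N=[CH:7]/[CH3:9]` and `[H]/[N:6]=[C:5](C)\C(C)=N\[H]`. The reacting atoms form a ring of six atoms at the transition state, running through C9, H6, N6, C5, H5 and C7.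

A drawing says which bonds change. It says nothing about when they change or at what cost, and a sceptic should ask what can be claimed at this stage. Only a forecast can go further here. The forecaster pictured H5 moving as a hydride to C7 and H6 moving as a proton to C9. It reasoned that the amino group on C5 would make H5 a good hydride donor. The forecaster reasoned that the neighbouring imine would support the new double bond at C5. The forecaster thought that the C5-H5 bond would start to stretch before the new bond at C7 had taken shape, so the breaking bond should change earlier. The forecaster reasoned that the two transfers would be driven by different sites and would differ in ease, so the path should run in two stages. The transition state was expected to be central. The forecaster argued that a cyclic transfer of two hydrogens would still need reorganisation, and it judged that a definite barrier would result.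

Each of these claims can be tested, provided the terms are fixed. What is the zero of the energies? Barriers are counted from the complex of the two partners; unless something else is named they are given in electronic energy, in the gas phase, at B3LYP-D3(BJ)/def2-SVP. And what do the figures for the bonds mean? Charges are IAO charges and bond orders are Wiberg bond orders in the IAO basis.

Now the molecule itself. The four bonds to watch are C7-H5, C9-H6, C5-H5 and N6-H6. Where do the two hydrogens sit near the start of the stretch? 2% into the stretch of the path in which the bonds change, the electronic energy at B3LYP-D3(BJ)/def2-SVP in the gas phase stands at 19.2 kcal/mol above the complex of the two partners; C7-H5 is 1.83 Å long (bond order 0.05), C9-H6 is 2.01 Å long (0.05), C5-H5 is 1.09 Å long (0.87), N6-H6 is 1.02 Å long (0.88).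

The next place to inspect is the saddle point. Where on the path does it lie? The transition state comes at 52% of the stretch of the path in which the bonds change. What do the same four bonds look like there? 52% into the stretch of the path in which the bonds change, the electronic energy at B3LYP-D3(BJ)/def2-SVP in the gas phase stands at 48.9 kcal/mol above the complex of the two partners; C7-H5 is 1.42 Å long (bond order 0.38), C9-H6 is 1.37 Å long (0.49), C5-H5 is 1.28 Å long (0.54), N6-H6 is 1.34 Å long (0.43). The point at 52% of that stretch is not the path's end: its energy stands 58.2 kcal/mol above the minimum at the product end of the path. The calculation finds a -9.3 kcal/mol reaction energy in electronic energy between the minima at the two ends of the path at B3LYP-D3(BJ)/def2-SVP in the gas phase.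

How high is the climb? For the top of the path the calculation gives a barrier of 48.9 kcal/mol in electronic energy above the complex of the two partners at B3LYP-D3(BJ)/def2-SVP in the gas phase. Next to that figure comes a barrier of 56.5 kcal/mol in electronic energy above the complex of the two partners at ωB97M-V/def2-TZVP//B3LYP-D3(BJ)/def2-SVP in the gas phase. The blind forecast of 22.0 kcal/mol for the barrier in electronic energy above the complex of the two partners at B3LYP-D3(BJ)/def2-SVP in the gas phase came out 26.9 kcal/mol too low.

Now the place of the saddle point on the path. The blind forecast that the transition state would be central holds: judged by how far the bond changes have come, the transition state is central.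

That leaves the shape of the path. The forecast that the path would run in two stages does not hold: along the path the bonds change in one stage.

A careful reader will still want the marks of each transfer, one hydrogen at a time. What are the figures for H6? N6-H6 reaches half of its change at 51% of the stretch of the path in which the bonds change, and C9-H6 reaches half of its change at 51% of that stretch. And for H5? C5-H5 reaches half of its change at 56% of that stretch, and C7-H5 reaches half of its change at 56% of that stretch. What does the saddle point add for H5? C5-H5 and C7-H5 are about equally far along at the transition state. What of the sequence at that hydrogen? The blind forecast that C5-H5 would change before C7-H5 along the path stays open: the calculation does not settle it.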